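`N[C@@H:2]([OH:3])[O:1][CH:7]=O`

Bonds to keep straight for this step: C7-O3 forms, C7-O1 breaks, C2-O3 breaks, and C2-O1 rises to a double bond. The labelled reactant is `N[C@@H:2]([OH:3])[O:1][CH:7]=O`. C2 carries an amino group, the hydroxyl oxygen O3 and the ester oxygen O1, and O1 holds the formyl carbon C7. Reading the products `N[CH:2]=[O:1]` and `O=[CH:7][OH:3]`, the formyl carbon swaps one oxygen for the other: O3 keeps its hydrogen and ends up on C7, while O1 stays with C2 as the carbonyl oxygen of the amide. One molecule turns into two.

At the saddle point the reacting atoms C2, O3, C7 and O1 form a ring of four atoms. The saddle point and the minima on both sides of it were optimised at B3LYP-D3(BJ)/def2-SVP in the gas phase; every other level below is a single point on those structures.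

Questions to myself. How high is the climb through that four-atom ring? How does the number differ once the same structures are re-evaluated at the other levels? And what does the reaction energy look like at each of them?

Convention, stated once: unless something else is named, an energy here is an electronic energy at B3LYP-D3(BJ)/def2-SVP in the gas phase, and a barrier is counted from the minimum at the reactant end of the path. At the geometry's own level the calculation gives a 37.4 kcal/mol barrier in electronic energy above the minimum at the reactant end of the path at B3LYP-D3(BJ)/def2-SVP in the gas phase. The accompanying energy change is a -19.8 kcal/mol reaction energy in electronic energy between the minima at the two ends of the path at B3LYP-D3(BJ)/def2-SVP in the gas phase.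

Now the same basis set with the dispersion term left off. This yields a 37.5 kcal/mol barrier in electronic energy above the minimum at the reactant end of the path at B3LYP/def2-SVP//B3LYP-D3(BJ)/def2-SVP in the gas phase. As for the shift, going from B3LYP-D3(BJ)/def2-SVP to B3LYP/def2-SVP//B3LYP-D3(BJ)/def2-SVP, in electronic energy in the gas phase, moves the barrier, counted from the minimum at the reactant end of the path, by 0.2 kcal/mol, which counts as about the same. Between the end points I get a -20.5 kcal/mol reaction energy in electronic energy between the minima at the two ends of the path at B3LYP/def2-SVP//B3LYP-D3(BJ)/def2-SVP in the gas phase.

Two single points are still open. One of them returns a 42.1 kcal/mol barrier in electronic energy above the minimum at the reactant end of the path at M06-2X/def2-TZVP//B3LYP-D3(BJ)/def2-SVP in the gas phase. Against the starting level, going from B3LYP-D3(BJ)/def2-SVP to M06-2X/def2-TZVP//B3LYP-D3(BJ)/def2-SVP, in electronic energy in the gas phase, raises the barrier, counted from the minimum at the reactant end of the path, by 4.8 kcal/mol. Its value for the reaction is a -13.7 kcal/mol reaction energy in electronic energy between the minima at the two ends of the path at M06-2X/def2-TZVP//B3LYP-D3(BJ)/def2-SVP in the gas phase.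

The remaining level has a 39.4 kcal/mol barrier in electronic energy above the minimum at the reactant end of the path at ωB97M-V/def2-TZVP//B3LYP-D3(BJ)/def2-SVP in the gas phase. For the reaction it comes out with a -15.5 kcal/mol reaction energy in electronic energy between the minima at the two ends of the path at ωB97M-V/def2-TZVP//B3LYP-D3(BJ)/def2-SVP in the gas phase. For my notes on the shift: going from B3LYP-D3(BJ)/def2-SVP to ωB97M-V/def2-TZVP//B3LYP-D3(BJ)/def2-SVP, in electronic energy in the gas phase, raises the barrier, counted from the minimum at the reactant end of the path, by 2.1 kcal/mol.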